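The groups at the reacting atoms can be read off the drawn reaction, `Fc1c(F)c(F)c([C:8]([CH:3]=[C:2]=[O:1])=[O:9])c(F)c1F.C[C:6]#[CH:4]>>C[c:6]1[o:9][c:8](-c2c(F)c(F)c(F)c(F)c2F)[cH:3][c:2](=[O:1])[cH:4]1`. The step drawn here, read from left to right, is a [4+2] cycloaddition of an alpha-oxoketene with an alkyne to a 4H-pyran-4-one.

In the oxoketene, `[O:1]=[C:2]=[CH:3][C:8](=[O:9])c1c(F)c(F)c(F)c(F)c1F`, the ketene unit runs from O1 through C2 to C3. C2 is bonded to O1 and C3 alone, and C3 carries one hydrogen. C3 is also bonded to C8, the carbon of an acyl group whose oxygen is O9. C8 bears a pentafluorophenyl ring, with fluorine on all five free ring positions. The alkyne, `[CH:4]#[C:6]C`, is propyne: C6 bears a methyl group and C4 a single hydrogen, and a triple bond joins the two. O9 and C2 are the two ends of a chain in the oxoketene, with C8 and C3 between them, and the two alkyne carbons bridge those ends.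

Two bonds form. O9-C6 joins the acyl oxygen to the methyl-bearing carbon, and C2-C4 joins the ketene carbon to the hydrogen-bearing carbon. No bond breaks. O9-C8 drops to a single bond. C8-C3 rises to a double bond. C3-C2 drops to a single bond. C6-C4, a triple bond in propyne, is a double bond in the product. What is new in the product, `C[c:6]1[cH:4][c:2](=[O:1])[cH:3][c:8](-c2c(F)c(F)c(F)c(F)c2F)[o:9]1`, is a six-membered ring of O9, C8, C3, C2, C4 and C6: O9 is now a ring oxygen flanked by the methyl-bearing C6 and the aryl-bearing C8, and C2 is a ring carbon carrying O1 as its carbonyl oxygen.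

Both barriers are electronic energies in the gas phase, counted from the separated molecules, on geometries from B3LYP-D3(BJ)/def2-SVP. From B3LYP/def2-SVP to B3LYP-D3(BJ)/def2-SVP this step's barrier goes from 16.4 kcal/mol to 10.9 kcal/mol: by -5.5 kcal/mol. In its class, 127 steps computed alike, the same change comes to -6.0 kcal/mol in the median and to between -6.9 kcal/mol and -5.2 kcal/mol in eight of ten: this step lies inside that span. For a next step of this class computed alike: add the class's median to the barrier at B3LYP/def2-SVP and allow for 0.9 kcal/mol: in eight of ten or more of these steps the sum lay that near the barrier at B3LYP-D3(BJ)/def2-SVP. This step's own sum, 10.4 kcal/mol, misses its barrier at B3LYP-D3(BJ)/def2-SVP by 0.5 kcal/mol: within the allowance; with nothing added the two barriers lie 5.5 kcal/mol apart; this step is itself among the 127 steps counted. This step's barrier is better taken from ωB97M-V/def2-TZVP, which on the same geometries gives 18.2 kcal/mol.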